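Question: for the reaction `C[NH:9][C:2]1=N[CH:4]1C.C[CH:3]=[CH2:8]>>C[CH:3]([CH3:8])[CH:4](C)N=[C:2]=[N:9]C`, say which bonds change, in what sequence they do so along the path, where the transition state lies and how high the barrier is.

Start from the drawn structures. In `C[NH:9][C:2]1=N[CH:4]1C` a three-membered ring holds C2, C4 and one unlabelled nitrogen. C2 is doubly bonded to that ring nitrogen and carries, outside the ring, the amino nitrogen N9. N9 bears a methyl group and the hydrogen H9. C4 is the saturated ring carbon and carries a methyl group of its own. The other molecule, `C[CH:3]=[CH2:8]`, is an alkene whose inner carbon C3 bears a methyl group and whose end C8 is a methylene. The product is `C[CH:3]([CH3:8])[CH:4](C)N=[C:2]=[N:9]C`. Two bonds form and two break. C8-H9 forms and C4-C3 forms. N9-H9 breaks and C4-C2 breaks, which opens the small ring. In the product C2 stands between two nitrogens with a double bond to each, and the C3-C8 bond drops to a single bond. At the transition state the reacting atoms form a ring of six atoms.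

What would one say from the structures alone? The forecaster reasoned that opening the small ring and making the cumulated unit should give a large driving force. It reasoned that this would push the transition state toward the reactant side, but that gathering the reacting atoms into a cycle and breaking the bond from nitrogen to hydrogen would hold it back, so its guess was central. The forecaster argued that the same driving force should cut the cost of the climb, while the demanding cyclic arrangement would still keep a price on it. The forecaster thought that the ring bond at C4 should be weak and that its cleavage would free C4 for the new carbon-carbon bond, so ring opening was expected to run ahead of that bond. The forecaster pictured a single passage through one transition state.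

Now the calculation, from the reactant end. Two conventions come in here: unless something else is named, an energy here is an electronic energy at B3LYP-D3(BJ)/def2-SVP in the gas phase, and a barrier is counted from the complex of the two partners, and bond orders are Wiberg bond orders in the IAO basis. Look at the place of H9 between N9 and C8, and at the distance from C4 to C3: 1% into the stretch of the path in which the bonds change, the electronic energy at B3LYP-D3(BJ)/def2-SVP in the gas phase stands at 22.3 kcal/mol above the complex of the two partners; C8-H9 is 1.80 Å long (bond order 0.08), C4-C3 is 2.49 Å long (0.04), N9-H9 is 1.03 Å long (0.81), C4-C2 is 1.47 Å long (0.95).

Where on this stretch does the top lie? In the calculation, the transition state comes at 28% of the stretch of the path in which the bonds change. On its position, the blind forecast that the transition state would be central holds: judged by how far the bond changes have come, the transition state is central. The climb itself comes out as a 50.8 kcal/mol barrier in electronic energy above the complex of the two partners at B3LYP-D3(BJ)/def2-SVP in the gas phase. On the same geometry, the second level gives a 58.7 kcal/mol barrier in electronic energy above the complex of the two partners at ωB97M-V/def2-TZVP//B3LYP-D3(BJ)/def2-SVP in the gas phase. As to the height, the blind forecast of 28.0 kcal/mol for the barrier in electronic energy above the complex of the two partners at B3LYP-D3(BJ)/def2-SVP in the gas phase was 22.8 kcal/mol too low.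

Which bonds move when? For the hydrogen, along the path N9-H9 and C8-H9 change together. For the carbon skeleton, along the path C8-H9 changes before C4-C3, and along the path C4-C2 lags behind N9-H9. The midpoints of the two skeleton bonds can be set side by side: C4-C3 is half changed at 43% of the stretch of the path in which the bonds change, and C4-C2 is half changed at 45% of that stretch. Concerning that pair, the blind forecast that C4-C2 would change before C4-C3 along the path stays open: the calculation does not settle it. The forecast that the path would run in one stage holds: along the path the bonds change in one stage.

At the product end the things to look at are the new carbon-carbon contact and the opened ring: 96% into the stretch of the path in which the bonds change, the electronic energy at B3LYP-D3(BJ)/def2-SVP in the gas phase stands at 7.8 kcal/mol above the complex of the two partners; C8-H9 is 1.09 Å long (bond order 0.94), C4-C3 is 1.79 Å long (0.91), N9-H9 is 2.08 Å long (0.02), C4-C2 is 2.04 Å long (0.12).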